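Bonds to make and break in `O=[C:1]=[CH:3]Cl.CC(C)(C)OC[CH:7]=[O:8]>>CC(C)(C)OC[C@H:7]1[C@@H:3](Cl)[C:1](=O)[O:8]1`: C3-C7 and C1-O8 form, C3-C1 drops to a single bond, and C7-O8 drops to a single bond.

As drawn, from left to right, this step is a [2+2] cycloaddition of a ketene with a carbonyl compound to a beta-lactone.

Note to self: take the partners one at a time. The ketene is `O=[C:1]=[CH:3]Cl`. C1 is its central carbon, doubly bonded to C3 on one side and to an unlabelled oxygen on the other, and it carries no hydrogen. C3 is the end carbon of the ketene and holds one hydrogen and one chlorine, the only halogen in the step.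

The carbonyl partner is `CC(C)(C)OC[CH:7]=[O:8]`, an aldehyde. C7 is the aldehyde carbon, doubly bonded to O8, with one hydrogen and a methylene group on it. That methylene group carries an ether oxygen, and the ether oxygen carries a tert-butyl group. None of the atoms of this side chain is labelled, and none of its bonds is on the list of changes. The same goes for the carbon-chlorine bond at C3 and for the bond from C1 to its unlabelled oxygen.

The product is `CC(C)(C)OC[C@H:7]1[C@@H:3](Cl)[C:1](=O)[O:8]1`. New in it is a four-membered ring of C1, C3, C7 and O8. C1 is now the lactone carbon, still double-bonded to its unlabelled oxygen. C3 now bears the chlorine, its hydrogen and a bond to C7. C7 bears its hydrogen and the tert-butoxymethyl side chain, and O8 is the ring oxygen. C3 and C7 are both stereocentres as drawn.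

Barriers from the separated molecules, in electronic energy, in the gas phase, on geometries optimised at B3LYP-D3(BJ)/def2-SVP. Between B3LYP-D3(BJ)/def2-SVP and B3LYP-D3(BJ)/def2-TZVP this step's barrier moves by +3.9 kcal/mol: from 12.9 kcal/mol to 16.8 kcal/mol. Eight of ten of the 357 steps of its class computed alike show a move between +2.2 kcal/mol and +4.1 kcal/mol, with a median of +3.0 kcal/mol: this step lies inside that span. In eight of ten or more of these steps the class's median, added to the barrier at B3LYP-D3(BJ)/def2-SVP, gave the barrier at B3LYP-D3(BJ)/def2-TZVP to within 1.1 kcal/mol: on a next step of the class computed alike allow for that much. For this step too the sum came within the allowance: 15.9 kcal/mol, 0.9 kcal/mol from its barrier at B3LYP-D3(BJ)/def2-TZVP.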